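`N=[C:8](N)[NH2:4].C[C:2](C)=[NH:7]`

Ring of four atoms at the saddle point: C2, N7, C8 and N4, the atoms whose bonds change in this step. Drawn out, the reaction is `N=[C:8](N)[NH2:4].C[C:2](C)=[NH:7]>>[H]/N=[C:8](/N)[NH:7][C:2](C)(C)[NH2:4]`. A class here gathers steps in which the same bonds change; in this step two carbon-nitrogen bonds form, a carbon-nitrogen bond breaks and a carbon-nitrogen double bond becomes a single bond; its fellow members are steps that start from two molecules, from a public data set, recomputed here. The class takes in which changing bonds share an atom and leaves out all else in a structure; in size the members go up to 10 non-hydrogen atoms.

One molecule is guanidine, `N=[C:8](N)[NH2:4]`: C8 is a carbon bonded to three nitrogens, one by a double bond and two by single bonds, and N4 is one of those two, an amino nitrogen with two hydrogens. The other is the imine of acetone, `C[C:2](C)=[NH:7]`: C2 bears two methyl groups and a double bond to N7, and N7 bears one hydrogen. Worth keeping straight for my own notes which nitrogen is which: N4 starts on C8, N7 starts on C2. C2-N4 forms, joining the amino nitrogen of guanidine to the imine carbon. N7-C8 forms, joining the imine nitrogen to the central carbon of guanidine. C8-N4 breaks, and C2-N7 drops to a single bond. New in the product, `[H]/N=[C:8](/N)[NH:7][C:2](C)(C)[NH2:4]`, is a C2 with two methyl groups and two singly bonded nitrogens, N4 and N7, and an N7 with one hydrogen that bridges C2 and C8; C8 now bears N7, an amino group and a doubly bonded nitrogen with one hydrogen.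

B3LYP-D3(BJ)/def2-SVP for energies, geometries and harmonic frequencies alike, ideal gases at 298.15 K and 1 atm each; in this class two molecules meet at the saddle point, and barriers count from the separated molecules. A free energy of activation holds more than the electronic barrier: the changes in zero-point energy and thermal enthalpy, and the entropy change times minus the temperature. +14.4 kcal/mol: that is the correction of this step, whose barrier is 49.6 kcal/mol in electronic energy and 64.0 kcal/mol in free energy. By itself the entropy term is +14.3 kcal/mol: two molecules that moved freely are one unit at the saddle point, and that motion is now vibration. Counted over 102 of the class's steps, the correction has a median of +13.9 kcal/mol; the middle four fifths reach from +12.0 kcal/mol to +15.1 kcal/mol; the step told here lies inside that range. Adding 13.9 kcal/mol to the electronic barrier of each of these steps gave the one in free energy to within 1.9 kcal/mol in at least four cases in five: the margin to keep. Tried on this step: 49.6 kcal/mol and 13.9 kcal/mol add up to 63.5 kcal/mol; the calculation gives 64.0 kcal/mol: 0.5 kcal/mol off, inside the margin.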